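Which bonds have to be made and broken, and between which labelled atoms, in `[H]/N=[CH:8]\[NH:7][C:3](O)=[O:5]>>[H]/N=[CH:8]\[O:5]/[C:3](O)=[N:7]/[H]`? A class here gathers steps in which the same bonds change; in this step a carbon-oxygen bond forms, a carbon-nitrogen bond breaks, a carbon-nitrogen single bond becomes a double bond and a carbon-oxygen double bond becomes a single bond; its fellow members are steps that start from one molecule, from two public data sets, recomputed here. The sorting looks at the changing bonds and at which of them share an atom, at nothing beyond in the molecule; the members hold up to 10 non-hydrogen atoms.

Start with the reactant, an open chain in which N7 links the two carbons, C8 and C3. What sits on C8? You find one hydrogen, a double bond to an imine nitrogen that carries a hydrogen of its own, and the single bond to N7. What sits on N7? It bears one hydrogen between its two carbon neighbours. And on C3? You see a hydroxyl group, the single bond to N7 and a double bond to O5, and that oxygen is bound to C3 alone. Now read across the arrow. C8 has to exchange N7 for O5: C8-O5 forms and N7-C8 breaks. On the other carbon, N7-C3 rises to a double bond and C3-O5 drops to a single bond. Where do these changes meet? At the saddle point the reacting atoms C3, O5, C8 and N7 form a ring of four atoms. What is new in the product? O5 now bridges C3 and C8, and N7 is an imine nitrogen bound to C3 alone, with its one hydrogen.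

Both barriers are electronic energies in the gas phase, counted from the minimum at the reactant end of the path, on geometries from B3LYP-D3(BJ)/def2-SVP. The barrier of this step: 58.7 kcal/mol at M06-2X/def2-TZVP; 57.3 kcal/mol at ωB97M-V/def2-TZVP; the move, -1.4 kcal/mol. Eight of ten of the 122 steps of its class computed alike show a move between -3.6 kcal/mol and -1.6 kcal/mol, with a median of -2.3 kcal/mol: this step lies over the upper end of that span. In eight of ten or more of these steps the class's median, added to the barrier at M06-2X/def2-TZVP, gave the barrier at ωB97M-V/def2-TZVP to within 1.3 kcal/mol: on a next step of the class computed alike allow for that much. Left as it stands, this step's 58.7 kcal/mol at M06-2X/def2-TZVP lies 1.4 kcal/mol from its barrier at ωB97M-V/def2-TZVP; adding the median gives 56.4 kcal/mol and leaves 0.9 kcal/mol: within the allowance; that allowance is the span's longer side from the median: a step can lie beyond the end nearer the median and within the allowance. The 122 steps counted include this step.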